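Bonds to make and break, read straight off the drawing: `CC[N:9]=[N+:1]=[N-:7].FC(F)(F)Oc1ccc([C:8]#[N:4])cc1>>CC[n:9]1[n:1][n:7][n:4][c:8]1-c1ccc(OC(F)(F)F)cc1`. N9-C8 forms and N7-N4 forms, and no pair of atoms bonded in the reactants comes apart. On the left, N9 carries the ethyl group, N1 is the middle nitrogen of the azide, and N7 is its terminal nitrogen. C8 and N4 are the cyano group, with C8 attached to a benzene ring that has a trifluoromethoxy group para to it. On the right, N9, N1, N7, N4 and C8 make up one ring of five atoms, with the ethyl group on N9 and the aryl ring on C8. At the transition state the reacting atoms form a ring of five atoms too.

As drawn, from left to right, this step is a 1,3-dipolar cycloaddition of an organic azide to a cyano group.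

Two questions for these notes. How high is the saddle point? And which number do I mean when I write down "the barrier", given that one saddle point can carry several correct values?

Convention for what follows: unless something else is named, barriers are counted from the separated molecules and given in electronic energy, in the gas phase, at ωB97M-V/def2-TZVP//B3LYP-D3(BJ)/def2-SVP. On that footing, the step has a 24.1 kcal/mol barrier in electronic energy above the separated molecules at ωB97M-V/def2-TZVP//B3LYP-D3(BJ)/def2-SVP in the gas phase.

Now the kinds of energy, one at a time, on the same saddle point. Next on the ladder comes a 24.8 kcal/mol barrier in electronic energy with zero-point energy above the separated molecules at ωB97M-V/def2-TZVP//B3LYP-D3(BJ)/def2-SVP in the gas phase.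

The enthalpy of activation is the heat content of the transition state, thermal motion included, minus that of the separated molecules at the same temperature and pressure. For this step the calculation finds a 24.3 kcal/mol barrier in enthalpy above the separated molecules at ωB97M-V/def2-TZVP//B3LYP-D3(BJ)/def2-SVP in the gas phase.

What does the free energy look like, and how much hangs on its details? The harmonic treatment yields a 38.0 kcal/mol barrier in free energy (harmonic, 1 atm) above the separated molecules at ωB97M-V/def2-TZVP//B3LYP-D3(BJ)/def2-SVP in the gas phase. Changing the standard state and keeping the harmonic treatment, the step has a 36.1 kcal/mol barrier in free energy (harmonic, 1 M) above the separated molecules at ωB97M-V/def2-TZVP//B3LYP-D3(BJ)/def2-SVP in the gas phase. Treating the low modes after Grimme brings a 38.9 kcal/mol barrier in free energy (low modes after Grimme, 1 atm) above the separated molecules at ωB97M-V/def2-TZVP//B3LYP-D3(BJ)/def2-SVP in the gas phase. With that treatment and the other standard state, the value to note is a 37.0 kcal/mol barrier in free energy (low modes after Grimme, 1 M) above the separated molecules at ωB97M-V/def2-TZVP//B3LYP-D3(BJ)/def2-SVP in the gas phase.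

Second axis: the structures stay put and only the method changes. What happens to the number then?

Level after level on the same structures (the saddle point and the minima on both sides, from B3LYP-D3(BJ)/def2-SVP), the barrier in electronic energy above the separated molecules in the gas phase reads 19.8 kcal/mol at B3LYP-D3(BJ)/def2-SVP, 24.0 kcal/mol at B3LYP-D3(BJ)/def2-TZVP, 27.6 kcal/mol at M06-2X/def2-TZVP, 18.9 kcal/mol at PBE0-D3(BJ)/def2-SVP and 24.1 kcal/mol at ωB97M-V/def2-TZVP.

Each of these can also be set against the level that produced the geometry. Keeping the functional and changing the basis, set against B3LYP-D3(BJ)/def2-SVP, B3LYP-D3(BJ)/def2-TZVP//B3LYP-D3(BJ)/def2-SVP raises the barrier, counted from the separated molecules, by 4.2 kcal/mol; both barriers are in electronic energy in the gas phase. Changing the functional and the basis, set against B3LYP-D3(BJ)/def2-SVP, M06-2X/def2-TZVP//B3LYP-D3(BJ)/def2-SVP raises the barrier, counted from the separated molecules, by 7.8 kcal/mol; both barriers are in electronic energy in the gas phase. Keeping the basis and changing the functional, set against B3LYP-D3(BJ)/def2-SVP, PBE0-D3(BJ)/def2-SVP//B3LYP-D3(BJ)/def2-SVP moves the barrier, counted from the separated molecules, by 0.9 kcal/mol: the two values count as about the same; both barriers are in electronic energy in the gas phase.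

Last question: where does the step lead?

The step has a reaction energy of -26.3 kcal/mol in electronic energy between the minima at the two ends of the path at B3LYP-D3(BJ)/def2-SVP in the gas phase. It also has a reaction energy of -29.5 kcal/mol in electronic energy between the minima at the two ends of the path at ωB97M-V/def2-TZVP//B3LYP-D3(BJ)/def2-SVP in the gas phase.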